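The reaction as drawn is `COc1c(C(=O)/C=C/c2ccc(Cl)cc2)c(O)c(C[CH:2]=[CH2:3])c2occc12.C1CCC([C:5]#[N+:7][O-:4])CC1>>COc1c(C(=O)/C=C/c2ccc(Cl)cc2)c(O)c(C[C@H:2]2[CH2:3][C:5](C3CCCCC3)=[N:7][O:4]2)c2occc12`. In the substrate, C3 is a terminal methylene carbon. C2 carries one hydrogen and a methylene link to a benzene ring fused to a furan. On that ring, a hydroxyl group stands next to the link, and the ring also carries a methoxy group and a ketone carbonyl joined to a second alkene with a chlorophenyl group at its far end. In the cyclohexyl nitrile oxide, C5 carries the cyclohexyl ring and is triply bonded to N7. N7 has a formal positive charge and O4 a formal negative one.

The drawing shows a cycloaddition of a nitrile oxide to a terminal alkene.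

Which atoms join, and which alkene reacts? The drawing settles both. C3-C5 forms and C2-O4 forms, so a ring closes through C2, C3, C5, N7 and O4. C3-C2 drops to a single bond and C5-N7 drops to a double bond. The chlorophenyl alkene stands unchanged in the product. The source of both energies and geometries is a neural network potential named OrbMol v2. The potential was built to copy ωB97M-V with def2-TZVPD. A small network taught on like steps at the potential's target DFT level corrected geometries and energies alike.

How long are the two new contacts at the saddle point? The transition state shows 2.14 Å for C3-C5 and 2.29 Å for C2-O4. Against these stand C3-C5 at 1.51 Å at the path's end and C2-O4 at 1.44 Å at the end of the path.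

What do the bonds themselves look like in that structure? For this question and the next, charges and Wiberg bond orders were taken from GFN2-xTB. The new contacts carry C3-C5 with a bond order of 0.28 in the transition structure and C2-O4 with a bond order of 0.19. Beside them, the computation yields C3-C2 with a bond order of 1.68, C5-N7 with a bond order of 2.10 and N7-O4 with a bond order of 1.35.

Which partner gives electrons to the other? The substrate has given up electron density at the transition state, and the cyclohexyl nitrile oxide has taken up electron density at the transition state.

How high is the step, and where does it finish? For the energies, the scale is gas-phase electronic energy, from the complex of the two partners. The computation yields an activation barrier of 17.9 kcal/mol. For the step as a whole there is a reaction energy of -44.8 kcal/mol between the two end minima. Only one starting conformer and arrangement of the partners was followed.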